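`COC(=O)[C:6]1=[C:9](c2ccc(Cl)cc2)[N:2](C)[C:7](=[O:10])[C:1]1=[O:5]>>COC(=O)[C:6](/[C:9](c1ccc(Cl)cc1)=[N:2]/C)=[C:1]=[O:5].[C-:7]#[O+:10]`

`COC(=O)[C:6]1=[C:9](C(F)(F)F)[N:2](C)[C:7](=[O:10])[C:1]1=O>>COC(=O)[C:6](/[C:9](C(F)(F)F)=[N:2]/C)=[C:1]=O.[C-:7]#[O+:10]`

Read from left to right, both reactions drawn here are of one class: each is a loss of carbon monoxide from a pyrrole-2,3-dione to an imidoylketene.

The framework is the same in the 4-chlorophenyl member and the trifluoromethyl member: each reactant is a five-membered ring of four carbons and one nitrogen. Going round the ring, N2 carries a methyl group and is bonded to C7; C7 carries the carbonyl oxygen O10 and is bonded to C1; C1 carries a second carbonyl oxygen and is bonded to C6; C6 carries a methyl ester and is double-bonded to C9; and C9 is bonded back to N2. In both reactions the same two bonds break, N2-C7 and C7-C1, and no bond forms between atoms that were apart. C7 leaves with O10 as carbon monoxide, and C7-O10 rises to a triple bond. What remains is an open chain, in which N2-C9 rises to a double bond, C6-C9 drops to a single bond and C1-C6 rises to a double bond. This imidoylketene is the second product: C1 keeps its oxygen as the ketene end on C6, C6 still carries the methyl ester, and N2 with its methyl group is the imine nitrogen on C9. The one group that differs sits on C9: a 4-chlorophenyl group in the 4-chlorophenyl member, a trifluoromethyl group in the trifluoromethyl member. C9 is an end of neither broken bond. It is bonded directly to N2, an end of N2-C7, and it is itself an end of N2-C9 and C6-C9. The group stays on C9 throughout.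

A gap is called only where it is larger than 1.0 kcal/mol; the zero of both barriers is the reactant at its lowest located minimum; the barriers are given in electronic energy, all of them at B3LYP-D3(BJ)/def2-SVP; no structure is optimised anew in the solvent model: the geometries are the gas-phase ones.

In the gas phase the barrier is 45.8 kcal/mol for the 4-chlorophenyl member and 43.3 kcal/mol for the trifluoromethyl member; the gap is 2.5 kcal/mol, and the lower barrier is the trifluoromethyl member's.

The 4-chlorophenyl member comes to a barrier of 48.7 kcal/mol in a conductor-like polarizable continuum model of toluene, the trifluoromethyl member to one of 45.3 kcal/mol; the gap is 3.4 kcal/mol, and the lower barrier is the trifluoromethyl member's.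

Set against the gas phase, the conductor-like model of toluene moves the 4-chlorophenyl member's barrier by +2.9 kcal/mol and the trifluoromethyl member's by +2.0 kcal/mol; taken as the trifluoromethyl member's barrier less the 4-chlorophenyl member's, the gap is -2.5 kcal/mol in the gas phase and -3.4 kcal/mol in the conductor-like model of toluene, a move of 0.9 kcal/mol.

Across 202 counted pairs of 139 reactions in this class, barriers move by 2.7 kcal/mol in the median, gaps by 0.4 kcal/mol, each taken without its sign; in eight of ten pairs the gap moves by 0.9 kcal/mol at most; counted over the 139 pairs whose gap is called in the gas phase: the same order in the conductor-like model of toluene in 134, the other order in none, too close to call in 5; this pair is among those counted.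

As for a further pair of this class, the gap in the conductor-like model of toluene is usually found within 0.9 kcal/mol of the gap in the gas phase; the barriers themselves move at least twice as far: 2.7 kcal/mol in the median against 0.4 kcal/mol; these numbers leave aside how near the continuum model comes to the truth.

Worked on this pair: a move of 0.9 kcal/mol, within the allowance of 0.9 kcal/mol; the pair's order holds: the trifluoromethyl member has the lower barrier in the gas phase and in the conductor-like model of toluene.

How often such an estimate holds was counted on some computed cases of the class; for further cases it may hold less often.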